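Groups at the reacting atoms, read off the drawing: `C[N-:3][N+:9]#[C:4]C(F)(F)F.CO[C@@H](C)[CH:7]=[O:6]>>CO[C@@H](C)[C@H:7]1[N:3](C)[N:9]=[C:4](C(F)(F)F)[O:6]1`. In `C[N-:3][N+:9]#[C:4]C(F)(F)F`, N3 bears a methyl group and a formal negative charge, N9 bears a formal positive charge, and C4, triply bonded to N9, bears a trifluoromethyl group. In `CO[C@@H](C)[CH:7]=[O:6]`, an aldehyde, C7 bears a hydrogen, the double-bonded O6 and a stereocentre carbon that carries a methoxy group and a methyl group. As drawn, from left to right, this step is a 1,3-dipolar cycloaddition of a nitrile imine to a carbonyl group. On the product side stands `CO[C@@H](C)[C@H:7]1[N:3](C)[N:9]=[C:4](C(F)(F)F)[O:6]1`, one neutral molecule with a ring of five atoms: O6, C4, N9, N3 and C7. Two bonds are new: C4-O6 forms between the nitrile imine carbon and the aldehyde oxygen, and N3-C7 forms between the negatively charged nitrogen and the aldehyde carbon. No bond is gone outright. O6-C7 drops to a single bond, and C4-N9, triple on the left, is a double bond on the right. C7 has four single bonds in the product and is a stereocentre as drawn. N3 and N9 carry no formal charge there. The geometries come from B3LYP-D3(BJ)/def2-SVP and stay the same at both levels; the energies are electronic, in the gas phase; reaction energies are differences between the separate, relaxed molecules of the two sides. At B3LYP-D3(BJ)/def2-SVP this step's reaction energy is -56.4 kcal/mol; at B3LYP-D3(BJ)/def2-TZVP it is -48.9 kcal/mol; the shift is +7.5 kcal/mol. For this class (67 counted steps), shifts run from +5.2 kcal/mol to +7.9 kcal/mol in eight cases of ten, with a median of +6.4 kcal/mol; this step is among those counted and lies inside that span. Given a further step of the class, the class's rule gives its reaction energy at B3LYP-D3(BJ)/def2-TZVP as the one at B3LYP-D3(BJ)/def2-SVP plus 6.4 kcal/mol, allowing 1.5 kcal/mol, that span's farthest reach from its median; that margin is on the change of level alone. On this step: -56.4 kcal/mol plus 6.4 kcal/mol gives -50.0 kcal/mol; at B3LYP-D3(BJ)/def2-TZVP the calculation gives -48.9 kcal/mol, 1.1 kcal/mol away, inside the margin. On the same geometries the more reliable ωB97M-V/def2-TZVP gives this step a reaction energy of -61.3 kcal/mol.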